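`FC(F)(F)[C:1](CCCC/[CH:4]=[CH:2]/[CH:9]=[CH2:8])=[CH2:3]`

C1 carries the trifluoromethyl group and a four-carbon tether, and its double-bond partner C3 is a terminal methylene. The tether ends at C4, which opens a conjugated run through C2 and C9 to the terminal methylene C8. The step as drawn is `FC(F)(F)[C:1](CCCC/[CH:4]=[CH:2]/[CH:9]=[CH2:8])=[CH2:3]>>FC(F)(F)[C@:1]12CCCC[C@H:4]1[CH:2]=[CH:9][CH2:8][CH2:3]2`. As drawn, from left to right, this step is an intramolecular Diels-Alder reaction. Two new bonds, C8-C3 and C4-C1, form in this step. C9-C2 rises to a double bond, and C8-C9, C2-C4 and C3-C1 each drop to a single bond. The product carries two fused six-membered rings, with the trifluoromethyl group on a ring-fusion carbon. The transition state on this path is cis.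

From these structures the forecaster reasoned that the trifluoromethyl group would activate the alkene of C1 and C3 toward the diene. It thought that the tether would spare much of the entropy cost of a reaction between two separate molecules. The substituted carbon C1 should make the C4-C1 bond harder to form. The forecaster reasoned that exchanging two pi bonds for two sigma bonds would release energy. It expected the cis fusion and the quaternary carbon to take some of that gain back.

What follows is electronic energy at ωB97M-V/def2-TZVP on geometries from B3LYP-D3(BJ)/def2-SVP in the gas phase wherever nothing else is named, with each barrier counted from the reactant at its lowest located minimum. How high is the saddle point? The calculation finds a barrier of 30.0 kcal/mol in electronic energy above the reactant at its lowest located minimum at ωB97M-V/def2-TZVP//B3LYP-D3(BJ)/def2-SVP in the gas phase. On the height of this climb, the blind forecast of 26.0 kcal/mol for the barrier in electronic energy above the reactant at its lowest located minimum at ωB97M-V/def2-TZVP//B3LYP-D3(BJ)/def2-SVP in the gas phase was 4.0 kcal/mol too low. A second starting point gives a barrier of 26.0 kcal/mol in electronic energy above the minimum at the reactant end of the path at ωB97M-V/def2-TZVP//B3LYP-D3(BJ)/def2-SVP in the gas phase.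

The count can also change its level while the geometries stay as they are. Side by side, the barrier in electronic energy above the reactant at its lowest located minimum in the gas phase, always with the saddle point and the minima on both sides as optimised at B3LYP-D3(BJ)/def2-SVP, comes to 23.9 kcal/mol at B3LYP-D3(BJ)/def2-SVP, 26.9 kcal/mol at M06-2X/6-311+G(d,p), 29.7 kcal/mol at ωB97X-D/6-311+G(d,p), 27.5 kcal/mol at ωB97X-D/def2-SVP and 30.0 kcal/mol at ωB97M-V/def2-TZVP. Taking the levels one at a time, set against B3LYP-D3(BJ)/def2-SVP, M06-2X/6-311+G(d,p)//B3LYP-D3(BJ)/def2-SVP raises the barrier, counted from the reactant at its lowest located minimum, by 2.9 kcal/mol, both in electronic energy in the gas phase. A second comparison runs the same way: set against B3LYP-D3(BJ)/def2-SVP, ωB97X-D/def2-SVP//B3LYP-D3(BJ)/def2-SVP raises the barrier, counted from the reactant at its lowest located minimum, by 3.5 kcal/mol, both in electronic energy in the gas phase. The third pairing adds a further basis: set against B3LYP-D3(BJ)/def2-SVP, ωB97X-D/6-311+G(d,p)//B3LYP-D3(BJ)/def2-SVP raises the barrier, counted from the reactant at its lowest located minimum, by 5.8 kcal/mol, both in electronic energy in the gas phase.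

Continuum media come last. For acetonitrile, going from the gas phase to a conductor-like polarizable continuum model of acetonitrile at B3LYP-D3(BJ)/def2-SVP, in electronic energy, moves the barrier, counted from the reactant at its lowest located minimum, by 1.0 kcal/mol, which counts as about the same. The second acetonitrile model follows: going from the gas phase to the SMD (solvation model based on density) continuum model of acetonitrile at B3LYP-D3(BJ)/def2-SVP, in electronic energy, moves the barrier, counted from the reactant at its lowest located minimum, by 0.6 kcal/mol, which counts as about the same. For toluene, going from the gas phase to a conductor-like polarizable continuum model of toluene at B3LYP-D3(BJ)/def2-SVP, in electronic energy, moves the barrier, counted from the reactant at its lowest located minimum, by 0.5 kcal/mol, which counts as about the same. The second toluene model completes the set: going from the gas phase to the SMD (solvation model based on density) continuum model of toluene at B3LYP-D3(BJ)/def2-SVP, in electronic energy, moves the barrier, counted from the reactant at its lowest located minimum, by 0.4 kcal/mol, which counts as about the same.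

The step ends in a reaction energy in electronic energy between the minima at the two ends of the path at B3LYP-D3(BJ)/def2-SVP in the gas phase that comes to -39.2 kcal/mol. The path closes with a reaction energy in electronic energy between the minima at the two ends of the path at ωB97M-V/def2-TZVP//B3LYP-D3(BJ)/def2-SVP in the gas phase that comes to -42.2 kcal/mol. The separate molecules give a reaction energy in electronic energy between the separate, relaxed molecules of the two sides at ωB97M-V/def2-TZVP//B3LYP-D3(BJ)/def2-SVP in the gas phase that comes to -42.5 kcal/mol. The blind forecast of -38.0 kcal/mol for the reaction energy in electronic energy between the separate, relaxed molecules of the two sides at ωB97M-V/def2-TZVP//B3LYP-D3(BJ)/def2-SVP in the gas phase was 4.5 kcal/mol too high.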